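`C[Si](C)(C)O[C:6](=[CH2:5])/[CH:9]=[CH:4]\[CH:8]=[CH:7]/[CH3:1]`

Start with the groups on the chain: a methyl group at C1 on one end, a methylene at C5 on the other, and a trimethylsilyloxy group on C6, the carbon next to that methylene, in `C[Si](C)(C)O[C:6](=[CH2:5])/[CH:9]=[CH:4]\[CH:8]=[CH:7]/[CH3:1]>>C[Si](C)(C)O/[C:6]([CH3:5])=[CH:9]/[CH:4]=[CH:8]\[CH:7]=[CH2:1]`. The step drawn here, read from left to right, is a [1,7]-sigmatropic hydrogen shift.

The reactant is an open chain of seven carbons, running C1, C7, C8, C4, C9, C6, C5. It has three double bonds, C7-C8, C4-C9 and C6-C5, with one single bond between each pair. C1 carries three hydrogens, and H1 is one of them. C5 carries two hydrogens. C7, C8, C4 and C9 carry one each, and C6 carries none, its third partner being the oxygen of the silyl ether. The two inner double bonds are both drawn cis: C1 and C4 stand on the same side of C7-C8, and C8 and C6 stand on the same side of C4-C9.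

In this step the H1-C1 bond breaks and the H1-C5 bond forms. Along the chain, C7-C8, C4-C9 and C6-C5 each drop to a single bond, and C1-C7, C8-C4 and C9-C6 each rise to a double bond. The carbon-oxygen bond at C6 and the oxygen-silicon bond stand on neither list of changes.

The product has a new methyl group at C5 and a new terminal methylene at C1. Its new C8-C4 double bond is drawn cis, and across its new C9-C6 double bond the oxygen on C6 is drawn trans to C4.

On geometries from B3LYP-D3(BJ)/def2-SVP throughout: electronic energies in the gas phase, with barriers from the reactant at its lowest located minimum. From M06-2X/def2-TZVP to ωB97M-V/def2-TZVP this step's barrier goes from 26.5 kcal/mol to 27.6 kcal/mol: by +1.1 kcal/mol. That move has a median of +1.4 kcal/mol in its class (151 steps computed alike) and runs from +1.0 kcal/mol to +1.9 kcal/mol in eight of ten: this step lies inside that span. Add the class's median to a barrier at M06-2X/def2-TZVP: in eight of ten or more of these steps the sum lay within 0.5 kcal/mol of the barrier at ωB97M-V/def2-TZVP; on a next step of the class allow for as much. For this step too the sum came within the allowance: 27.9 kcal/mol, 0.3 kcal/mol from its barrier at ωB97M-V/def2-TZVP.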